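Before any number is quoted, what do the drawn structures say? The bromide ion `[Br-:7]` carries a negative charge and has no bonded neighbours. The cation `C[CH2:8][N+:9](C)(C)C` has its positive charge on N9, and N9 bears three methyl groups and one ethyl group. C8 is the methylene carbon of that ethyl group: it is bonded to N9, to one methyl group and to two hydrogen atoms. In the products, `C[CH2:8][Br:7]` and `C[N:9](C)C`, both formal charges are gone. The Br7-C8 bond forms and the C8-N9 bond breaks, all in the same step, written in full as `[Br-:7].C[CH2:8][N+:9](C)(C)C>>C[CH2:8][Br:7].C[N:9](C)C`.

How high is the saddle point of this step? That question has no answer until a convention is fixed. Which kind of energy is meant, and counted from where? Here the level is ωB97M-V/def2-TZVP//B3LYP-D3(BJ)/ma-def2-SVP (with p functions on hydrogen) in a conductor-like polarizable continuum model of acetonitrile and the energies are given in electronic energy, unless something else is named; a barrier is counted from the separated molecules; the geometries were optimised in that medium too.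

With that settled, the calculation finds a 37.3 kcal/mol barrier in electronic energy above the separated molecules at ωB97M-V/def2-TZVP//B3LYP-D3(BJ)/ma-def2-SVP (with p functions on hydrogen) in a conductor-like polarizable continuum model of acetonitrile. This is the bare quantity, with the nuclei held still. What happens once the nuclei are allowed to vibrate? Zero-point energy is the vibrational energy that a molecule keeps even in its ground vibrational state. On that correction, going from electronic energy to electronic energy with zero-point energy at B3LYP-D3(BJ)/ma-def2-SVP (with p functions on hydrogen) in a conductor-like polarizable continuum model of acetonitrile lowers the barrier, counted from the separated molecules, by 3.5 kcal/mol. The number to quote then is a 33.8 kcal/mol barrier in electronic energy with zero-point energy above the separated molecules at ωB97M-V/def2-TZVP//B3LYP-D3(BJ)/ma-def2-SVP (with p functions on hydrogen) in a conductor-like polarizable continuum model of acetonitrile.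

What does the thermal content do to it? The next kind of energy yields a 34.1 kcal/mol barrier in enthalpy above the separated molecules at ωB97M-V/def2-TZVP//B3LYP-D3(BJ)/ma-def2-SVP (with p functions on hydrogen) in a conductor-like polarizable continuum model of acetonitrile.

And the free energy, which is what a rate depends on? For this quantity the computed value is a 40.0 kcal/mol barrier in free energy (harmonic, 1 atm) above the separated molecules at ωB97M-V/def2-TZVP//B3LYP-D3(BJ)/ma-def2-SVP (with p functions on hydrogen) in a conductor-like polarizable continuum model of acetonitrile. As for the size of the step, going from electronic energy to free energy (harmonic, 1 atm) at B3LYP-D3(BJ)/ma-def2-SVP (with p functions on hydrogen) in a conductor-like polarizable continuum model of acetonitrile raises the barrier, counted from the separated molecules, by 2.7 kcal/mol.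

A sceptic asks at once how far the harmonic picture can be trusted for the softest vibrations. How does the number respond when these modes are treated differently? With that treatment the saddle point stands at a 40.4 kcal/mol barrier in free energy (low modes after Grimme, 1 atm) above the separated molecules at ωB97M-V/def2-TZVP//B3LYP-D3(BJ)/ma-def2-SVP (with p functions on hydrogen) in a conductor-like polarizable continuum model of acetonitrile.

One choice remains, the standard state. Two species meet here, so what does the reference concentration do to the figure? In the harmonic treatment the result is a 38.1 kcal/mol barrier in free energy (harmonic, 1 M) above the separated molecules at ωB97M-V/def2-TZVP//B3LYP-D3(BJ)/ma-def2-SVP (with p functions on hydrogen) in a conductor-like polarizable continuum model of acetonitrile. Measured against the starting quantity, going from electronic energy to free energy (harmonic, 1 M) at B3LYP-D3(BJ)/ma-def2-SVP (with p functions on hydrogen) in a conductor-like polarizable continuum model of acetonitrile moves the barrier, counted from the separated molecules, by 0.8 kcal/mol, which counts as about the same. With both refinements applied, the same saddle point is quoted as a 38.5 kcal/mol barrier in free energy (low modes after Grimme, 1 M) above the separated molecules at ωB97M-V/def2-TZVP//B3LYP-D3(BJ)/ma-def2-SVP (with p functions on hydrogen) in a conductor-like polarizable continuum model of acetonitrile.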